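The bonds to be made and broken stand in the drawing: `C[C:3]1(C)[CH:6]=[C:9](c2cccc(F)c2)[CH:7]=[CH:4][S:1]1>>C[C:3](C)=[CH:6]/[C:9](c1cccc(F)c1)=[CH:7]\[CH:4]=[S:1]`. S1-C3 breaks, and no new bond forms anywhere in the molecule. The six-membered ring of one sulfur and five carbons is thereby opened. Around that ring the drawn bonds change their order as well: S1-C4 rises to a double bond, C3-C6 rises to a double bond and C9-C7 rises to a double bond. C6-C9 drops to a single bond, and C7-C4 drops to a single bond. C3 carries two methyl groups, and C9 carries a fluorophenyl group.

As drawn, from left to right, this step is a six-electron ring opening of a 2H-thiopyran, in which the bond from sulfur to the saturated ring carbon breaks, to an open-chain thiocarbonyl compound with a cis middle double bond.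

Where do the structures come from? The saddle point and the minima on both sides were optimised at B3LYP-D3(BJ)/def2-SVP. Every other level used here is a single point on those structures.

What does it cost to reach the saddle point from the closed ring? What follows is electronic energy at B3LYP-D3(BJ)/def2-SVP in the gas phase wherever nothing else is named, with each barrier counted from the reactant at its lowest located minimum. On this convention the ring opening has a barrier of 21.4 kcal/mol in electronic energy above the reactant at its lowest located minimum at B3LYP-D3(BJ)/def2-SVP in the gas phase.

What do the four other levels give for that barrier? The first single point brings a barrier of 20.5 kcal/mol in electronic energy above the reactant at its lowest located minimum at B3LYP/6-31G(d)//B3LYP-D3(BJ)/def2-SVP in the gas phase. The second brings a barrier of 25.5 kcal/mol in electronic energy above the reactant at its lowest located minimum at PBE0-D3(BJ)/def2-SVP//B3LYP-D3(BJ)/def2-SVP in the gas phase. The third brings a barrier of 28.5 kcal/mol in electronic energy above the reactant at its lowest located minimum at M06-2X/def2-TZVP//B3LYP-D3(BJ)/def2-SVP in the gas phase. The fourth brings a barrier of 27.3 kcal/mol in electronic energy above the reactant at its lowest located minimum at ωB97X-D/6-311+G(d,p)//B3LYP-D3(BJ)/def2-SVP in the gas phase.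

And what separates the closed ring from the open chain, with its terminal thiocarbonyl group? The geometry's own level assigns a reaction energy of 14.7 kcal/mol in electronic energy between the separate, relaxed molecules of the two sides at B3LYP-D3(BJ)/def2-SVP in the gas phase. The first single point assigns a reaction energy of 11.5 kcal/mol in electronic energy between the separate, relaxed molecules of the two sides at B3LYP/6-31G(d)//B3LYP-D3(BJ)/def2-SVP in the gas phase. For the second, the calculation arrives at a reaction energy of 19.6 kcal/mol in electronic energy between the separate, relaxed molecules of the two sides at PBE0-D3(BJ)/def2-SVP//B3LYP-D3(BJ)/def2-SVP in the gas phase. The third comes to a reaction energy of 19.9 kcal/mol in electronic energy between the separate, relaxed molecules of the two sides at M06-2X/def2-TZVP//B3LYP-D3(BJ)/def2-SVP in the gas phase. The fourth comes to a reaction energy of 17.8 kcal/mol in electronic energy between the separate, relaxed molecules of the two sides at ωB97X-D/6-311+G(d,p)//B3LYP-D3(BJ)/def2-SVP in the gas phase.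

One question is left for this saddle point: how far does each barrier stand from the one at the geometry's own level? The four levels are taken again in the order used above.

For the first of them, set against B3LYP-D3(BJ)/def2-SVP, B3LYP/6-31G(d)//B3LYP-D3(BJ)/def2-SVP moves the barrier, counted from the reactant at its lowest located minimum, by 0.9 kcal/mol, which counts as about the same, both in electronic energy in the gas phase.

For the second, set against B3LYP-D3(BJ)/def2-SVP, PBE0-D3(BJ)/def2-SVP//B3LYP-D3(BJ)/def2-SVP raises the barrier, counted from the reactant at its lowest located minimum, by 4.1 kcal/mol, both in electronic energy in the gas phase.

For the third, set against B3LYP-D3(BJ)/def2-SVP, M06-2X/def2-TZVP//B3LYP-D3(BJ)/def2-SVP raises the barrier, counted from the reactant at its lowest located minimum, by 7.1 kcal/mol, both in electronic energy in the gas phase.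

For the fourth, set against B3LYP-D3(BJ)/def2-SVP, ωB97X-D/6-311+G(d,p)//B3LYP-D3(BJ)/def2-SVP raises the barrier, counted from the reactant at its lowest located minimum, by 5.9 kcal/mol, both in electronic energy in the gas phase.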